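The drawing `N#CC[N:4]=[N+:9]=[N-:3].C[C:8]#[C:5]C1CCCC1>>C[c:8]1[n:4](CC#N)[n:9][n:3][c:5]1C1CCCC1` puts a cyanomethyl group on N4 of the azide, while N3 at the far end bears no substituent. N9 stands between N4 and N3. In the alkyne, C8 carries a methyl group and C5 a cyclopentyl group. Two bonds form, N4-C8 and N3-C5. The product is a five-membered ring of three nitrogen atoms and two carbon atoms.

The step drawn here, read from left to right, is a 1,3-dipolar cycloaddition of an azide to an alkyne.

The forecaster reasoned that the barrier would depend mostly on the distortion needed to bend the linear azide and the linear alkyne into the ring geometry. The methyl and cyclopentyl groups should neither activate the alkyne strongly nor sharply deactivate it. The forecaster thought the cyano group would withdraw only mildly from one carbon away and give little net acceleration. From the structures one would expect a barrier in the ordinary range for alkyl azides adding to dialkyl alkynes. The forecaster reasoned that the reaction energy would be strongly negative because a high-energy dipole and a triple bond should turn into an aromatic ring with two new strong sigma bonds.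

Turning to the numbers, here the level is ωB97M-V/def2-TZVP//B3LYP-D3(BJ)/def2-SVP in the gas phase, energies are told in electronic energy and a barrier is measured from the separated molecules, save where something else is named. The calculation finds a 19.4 kcal/mol barrier above the separated molecules, in electronic energy at ωB97M-V/def2-TZVP//B3LYP-D3(BJ)/def2-SVP in the gas phase. On the height of this saddle point, the blind forecast of 27.0 kcal/mol for the barrier in electronic energy above the separated molecules at ωB97M-V/def2-TZVP//B3LYP-D3(BJ)/def2-SVP in the gas phase turned out 7.6 kcal/mol too high.

From where is the barrier counted? A second starting point is the minimum at the reactant end of the path, and from there the count comes to a 23.9 kcal/mol barrier above the complex of the two partners, in electronic energy at ωB97M-V/def2-TZVP//B3LYP-D3(BJ)/def2-SVP in the gas phase. Counted from the complex of the two partners the barrier in electronic energy at B3LYP-D3(BJ)/def2-SVP in the gas phase is 6.7 kcal/mol higher than counted from the separated molecules. The depth of the complex is no sharp number here: in a double-zeta basis close partners borrow each other's basis functions, and that lowers both the complex and the transition state by a few kcal/mol against the separated molecules.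

The next question concerns the method applied to structures that stay fixed. With the saddle point and the minima on both sides kept as optimised at B3LYP-D3(BJ)/def2-SVP, the barrier in electronic energy above the separated molecules in the gas phase comes to 13.5 kcal/mol at B3LYP-D3(BJ)/def2-SVP, 17.1 kcal/mol at B3LYP-D3(BJ)/def2-TZVP, 22.7 kcal/mol at M06-2X/def2-TZVP, 19.0 kcal/mol at ωB97X-D/6-311+G(d,p) and 19.4 kcal/mol at ωB97M-V/def2-TZVP. What each method adds to the number from the geometry optimisation can be stated one at a time. Set against B3LYP-D3(BJ)/def2-SVP, B3LYP-D3(BJ)/def2-TZVP//B3LYP-D3(BJ)/def2-SVP raises the barrier, counted from the separated molecules, by 3.6 kcal/mol; both barriers are in electronic energy in the gas phase. In the same comparison, set against B3LYP-D3(BJ)/def2-SVP, M06-2X/def2-TZVP//B3LYP-D3(BJ)/def2-SVP raises the barrier, counted from the separated molecules, by 9.2 kcal/mol; both barriers are in electronic energy in the gas phase. Likewise, set against B3LYP-D3(BJ)/def2-SVP, ωB97X-D/6-311+G(d,p)//B3LYP-D3(BJ)/def2-SVP raises the barrier, counted from the separated molecules, by 5.5 kcal/mol; both barriers are in electronic energy in the gas phase.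

The step ends with a -69.5 kcal/mol reaction energy between the minima at the two ends of the path, in electronic energy at ωB97M-V/def2-TZVP//B3LYP-D3(BJ)/def2-SVP in the gas phase. The optimised structures carry a -67.5 kcal/mol reaction energy between the minima at the two ends of the path, in electronic energy at B3LYP-D3(BJ)/def2-SVP in the gas phase. A further count yields a -74.1 kcal/mol reaction energy between the separate, relaxed molecules of the two sides, in electronic energy at ωB97M-V/def2-TZVP//B3LYP-D3(BJ)/def2-SVP in the gas phase. The blind forecast of -66.0 kcal/mol for the reaction energy in electronic energy between the separate, relaxed molecules of the two sides at ωB97M-V/def2-TZVP//B3LYP-D3(BJ)/def2-SVP in the gas phase turned out 8.1 kcal/mol too high.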